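We put the step on the board and begin with the bonds that form and break: `[CoH:4]<-1(<-[CH:1](CC(C)(/C=C2\[C@H](C(C)=C)CCC2=O)C)=[CH2:5]1)(<-[C-]#[O+])(<-[C-]#[O+])<-[P:2](C)(c1ccccc1)C>>[Co:4]([C@H:1]([CH3:5])CC(C)(/C=C1\[C@H](C(C)=C)CCC1=O)C)(<-[C-]#[O+])(<-[P:2](C)(c1ccccc1)C)<-[C-]#[O+]`. C5-H4 forms while Co4-H4 and Co4-C5 turn into an agostic contact. What happens here is a hydride shift from cobalt to the end carbon of a bound alkene. At the start Co4 carries dimethylphenylphosphine and two carbon monoxide ligands, and H4 sits on that same metal. C1 carries the side chain, which ends in a cyclopentanone ring with an isopropenyl group. In the end drawing Co4 holds C1 as an alkyl carbon, and C5 has become a methyl group. The origin of both energies and geometries is OrbMol v2, a neural network potential; OrbMol v2 aims to copy ωB97M-V/def2-TZVPD, and a small network trained at that level on like steps corrected energies and geometries alike.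

The drawing leaves several questions open, and we take them in turn. Which spin state do we assign to the cobalt? All three points were computed with paired spins, as a singlet. How much of the molecule's variety do we explore here? One arrangement of the ligands was computed, and no other reactive group of the molecule was tested. How does the bound alkene lie against the hydride? At the start the alkene lies across the line from Co4 to H4, and at the transition state it is still partly turned. Where does the phosphine stand on the metal? At the start P2 stands opposite H4 on Co4, and at the end it stands beside H4. Does the cobalt let go of the moving hydrogen and its new carbon partner? The drawing leaves it out, but at the end H4 and C5 are still held by Co4, an agostic contact.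

Now we read the shape along the path, starting with the atoms that move. C5-H4 is 1.62 Å at the saddle point and 1.17 Å in the second minimum. At the saddle point Co4-H4 comes to 1.49 Å; it is 1.46 Å in the first minimum and 1.73 Å in the second minimum. In the first minimum Co4-C5 is 2.07 Å, at the transition state 2.10 Å, in the second minimum 2.20 Å. What happens between the alkene carbons? In the first minimum C1-C5 is 1.39 Å, at the transition state 1.41 Å, in the second minimum 1.50 Å. How does C1 sit on the metal? Co4-C1 passes from 2.06 Å in the transition structure to 1.96 Å in the second minimum, and the angle C1-Co4-H4 measures 85° at the transition state. Does the phosphine respond? Co4-P2 is 2.22 Å in the first minimum, 2.17 Å at the transition state and 2.17 Å in the second minimum.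

We turn to the energies. The scale is gas-phase electronic energy, from the starting form. On the board we mark a climb of 9.5 kcal/mol to the saddle point. The barrier belongs to one initial conformer. The step ends 2.3 kcal/mol above its start. Zero-point energy is missing from the electronic energies, while a hydrogen moves in this step. The drawing fixed which carbon ends on cobalt, and the calculation did not choose it.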